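In `C/[N:1]=[N+:8](\C)[N-:3]C(=O)C(F)(F)F.C1[CH:6]=[CH:9]1>>C[N:1]1[N:8](C)[N:3](C(=O)C(F)(F)F)[C@@H:9]2C[C@H:6]12`, N1 carries a methyl group and is double-bonded to N8, which carries the second methyl group and the formal positive charge. N3 carries the formal negative charge and a trifluoroacetyl group. C6 and C9 are the two alkene carbons of a three-membered ring, closed by a methylene group. As drawn, from left to right, this step is a 1,3-dipolar cycloaddition of an azimine to an alkene. Two bonds form, N1-C6 and N3-C9. N1-N8 and C6-C9 each drop to a single bond. The product holds a five-membered ring of three nitrogens and two carbons, fused to the three-membered ring.

From the structures one would expect this small ring to make the alkene an eager partner. The forecaster reasoned that its carbons were already bent, so that part of the bending needed at the saddle point would be prepaid. Release of the ring's tension should help as the bonds form. The trifluoroacetyl group should make the dipole less nucleophilic, but it should also keep the dipole stabilised. The forecaster judged the methyl groups to be small. The forecaster concluded that the barrier would lie under that of an ordinary alkene. For the overall step, the forecaster reasoned that two new sigma bonds in place of a double bond and a dipole would make the step strongly downhill, and that relief in the ring would add to this. Against this, the adjacent nitrogen-nitrogen single bonds should be weak, and the dipole would lose its conjugation with the carbonyl. A clearly exothermic step was the expected net result.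

What follows is electronic energy at ωB97M-V/def2-TZVP on geometries from B3LYP-D3(BJ)/def2-SVP in the gas phase wherever nothing else is named, with each barrier counted from the separated molecules. For the climb to the saddle point, the calculation finds a barrier of 4.7 kcal/mol in electronic energy above the separated molecules at ωB97M-V/def2-TZVP//B3LYP-D3(BJ)/def2-SVP in the gas phase. On the height of this climb, the blind forecast of 9.0 kcal/mol for the barrier in electronic energy above the separated molecules at ωB97M-V/def2-TZVP//B3LYP-D3(BJ)/def2-SVP in the gas phase lies 4.3 kcal/mol over the calculated value. With zero-point energy included, the calculation arrives at a barrier of 6.2 kcal/mol in electronic energy with zero-point energy above the separated molecules at ωB97M-V/def2-TZVP//B3LYP-D3(BJ)/def2-SVP in the gas phase. The enthalpy of activation is the difference in enthalpy between the saddle point and the separated molecules, built from electronic energy, zero-point energy, thermal energy and the pressure-volume term. The next entry is a barrier of 5.4 kcal/mol in enthalpy above the separated molecules at ωB97M-V/def2-TZVP//B3LYP-D3(BJ)/def2-SVP in the gas phase. Free energy then brings a barrier of 19.2 kcal/mol in free energy (harmonic, 1 atm) above the separated molecules at ωB97M-V/def2-TZVP//B3LYP-D3(BJ)/def2-SVP in the gas phase. Going from electronic energy to free energy (harmonic, 1 atm) at B3LYP-D3(BJ)/def2-SVP in the gas phase raises the barrier, counted from the separated molecules, by 14.5 kcal/mol. The treatment of the low modes leads to a barrier of 19.0 kcal/mol in free energy (low modes after Grimme, 1 atm) above the separated molecules at ωB97M-V/def2-TZVP//B3LYP-D3(BJ)/def2-SVP in the gas phase. A change of standard state leads to a barrier of 17.3 kcal/mol in free energy (harmonic, 1 M) above the separated molecules at ωB97M-V/def2-TZVP//B3LYP-D3(BJ)/def2-SVP in the gas phase. With the other treatment of low modes, the same change leads to a barrier of 17.1 kcal/mol in free energy (low modes after Grimme, 1 M) above the separated molecules at ωB97M-V/def2-TZVP//B3LYP-D3(BJ)/def2-SVP in the gas phase.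

The step ends in a -57.2 kcal/mol reaction energy in electronic energy between the minima at the two ends of the path at ωB97M-V/def2-TZVP//B3LYP-D3(BJ)/def2-SVP in the gas phase. The path also shows a -54.1 kcal/mol reaction energy in electronic energy between the minima at the two ends of the path at B3LYP-D3(BJ)/def2-SVP in the gas phase. The step also has a -65.4 kcal/mol reaction energy in electronic energy between the separate, relaxed molecules of the two sides at ωB97M-V/def2-TZVP//B3LYP-D3(BJ)/def2-SVP in the gas phase. The blind forecast of -38.0 kcal/mol for the reaction energy in electronic energy between the separate, relaxed molecules of the two sides at ωB97M-V/def2-TZVP//B3LYP-D3(BJ)/def2-SVP in the gas phase lies 27.4 kcal/mol over the calculated value.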